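`CS[C:3](=[S:1])[O:8][C@H:5](CCC(=O)C(F)(F)F)[CH3:6]>>CS[C:3]([SH:1])=[O:8].O=C(CC[CH:5]=[CH2:6])C(F)(F)F`

`CS[C:3](=[S:1])[O:8][C@H:5](CCCOC(C)=O)[CH3:6]>>CS[C:3]([SH:1])=[O:8].CC(=O)OCCC[CH:5]=[CH2:6]`

The pair shown is made of two reactions of a single class: each time, from left to right as drawn, a Chugaev elimination.

The single change between the two structures: the trifluoroacetyl member carries a trifluoroacetyl group where the acetoxymethyl member carries an acetoxymethyl group. Left of the arrow, each reaction has one molecule. C3 has a double bond to S1, a methylthio group and a single bond to O8; O8 is bonded to C5. C5 bears the methyl carbon C6, one of whose hydrogens is H6, and a chain of two methylene carbons that ends in the changed group. Right of the arrow, each reaction has two molecules. One is the same small molecule for both members: C3 with its methylthio group, a double bond to O8 and a single bond to S1, which now carries the former H6. The other is a terminal alkene, with C5 joined to C6 by a double bond and the chain still on C5. Note the new bond, H6-S1. C6-C5 rises to a double bond, O8-C3 rises to a double bond, and C3-S1 drops to a single bond. H6-C6 breaks and C5-O8 breaks. The changed group stands on none of these atoms and on no neighbour of them: two methylene carbons separate it from C5 on the left-hand side, and the same two separate it from C5 in the alkene on the right-hand side.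

The four reaction energies are electronic energies, computed at B3LYP-D3(BJ)/def2-SVP; both reaction energies are defined alike: the difference between the separate, relaxed molecules of the two sides, with the left-hand side subtracted; which member has the lower, that is the more negative, reaction energy is said only for differences above 1.0 kcal/mol; in the solvent model no structure is relaxed again: reactants and products stand as optimised in the gas phase.

In the gas phase, 19.4 kcal/mol is computed as the reaction energy of the trifluoroacetyl member, 21.1 kcal/mol as that of the acetoxymethyl member: the trifluoroacetyl member is lower in reaction energy by 1.7 kcal/mol.

In a conductor-like polarizable continuum model of acetonitrile the reaction energy of the trifluoroacetyl member is 18.0 kcal/mol and that of the acetoxymethyl member 18.5 kcal/mol; the two differ by 0.5 kcal/mol: too close to call.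

The acetoxymethyl member's reaction energy less the trifluoroacetyl member's equals the energy of an exchange on paper, in which the acetoxymethyl member's reaction runs forwards and the trifluoroacetyl member's backwards.

Between the gas phase and the conductor-like model of acetonitrile the shifts in reaction energy are -1.4 kcal/mol for the trifluoroacetyl member, -2.6 kcal/mol for the acetoxymethyl member; with its sign, the difference is +1.7 kcal/mol before and +0.5 kcal/mol after the change, 1.2 kcal/mol apart.

From 141 reactions of this class 124 pairs were formed and counted: a pair's difference changes by a median of 0.6 kcal/mol, against 1.2 kcal/mol for a reaction energy alone, both as sizes; in eight pairs out of ten the change is 1.2 kcal/mol or less; ranking is possible in the gas phase for 96 pairs: in the conductor-like model of acetonitrile the ranking comes out the same in 84, opposite in none, too close to call in 12; this pair is one of the pairs counted for the class.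

For one more pair from the class, take the difference in the conductor-like model of acetonitrile to be its value in the gas phase: within 1.2 kcal/mol of that value eight times out of ten; in 84 of the 96 ranked pairs the lower member stays the same; single reaction energies are shifted at least twice as much, 1.2 kcal/mol against 0.6 kcal/mol in the median; whether the continuum model is right in itself, these counts do not say.

In this pair the difference changes by 1.2 kcal/mol, within the rule's 1.2 kcal/mol; and a ranking is possible in the gas phase (the trifluoroacetyl member lower) but not in the conductor-like model of acetonitrile.

How often such an estimate holds was counted on some computed cases of the class; for further cases it may hold less often.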